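`COC(C[CH2:4][N+:9]#[C-:5])OC`

Which bond is made and which is broken among C4, C5 and N9 in `COC(C[CH2:4][N+:9]#[C-:5])OC>>COC(C[CH2:4][C:5]#[N:9])OC`?

As drawn, from left to right, this step is a rearrangement of an isocyanide to a nitrile.

Two bonds change: C4-C5 forms and C4-N9 breaks. The left side is one molecule, an open chain with a dimethyl acetal carbon at one end and an isocyano group at the other. The right side is also one molecule, an open chain with a dimethyl acetal carbon at one end and a cyano group at the other. The atoms on the two sides are equal in number and kind. C4 is a methylene carbon with two hydrogens on each side. In the reactant, N9 is bonded to C4 and bears a formal positive charge, while C5 is the terminal atom, bears a formal negative charge and has no hydrogen. In the product, C5 is bonded to C4, N9 is the terminal atom, and neither bears a formal charge. C4 is bonded to N9 on the left side and to C5 on the right side, and those two atoms are the ends of one triple bond on each side.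

The class is one in which one molecule becomes another; energies, geometries and harmonic frequencies alike come from B3LYP-D3(BJ)/def2-SVP, gas phase; each reaction energy is the difference between the reactant and the product, each at its lowest located minimum: what the product side has, less what the reactant side has; each species counts as an ideal gas at 1 atm, 298.15 K. For this step the calculation gives a reaction energy of -20.0 kcal/mol in electronic energy and of -19.9 kcal/mol in free energy: its correction is +0.1 kcal/mol. By itself the entropy term is +0.1 kcal/mol: no molecule is gained or lost, so little free motion is traded for vibration or back. Class aside, over 14,077 computed steps in which one molecule becomes another, none larger than 26 non-hydrogen atoms, the corrections have their median at 0.0 kcal/mol; -1.7 kcal/mol to +2.8 kcal/mol holds four in five; where no class is known, nothing is added to the electronic reaction energy; keep a margin of 2.8 kcal/mol. In this one class 192 steps are counted: median correction +0.4 kcal/mol, four fifths of them between +0.1 kcal/mol and +0.5 kcal/mol; this step lies at the lower end of that range. The class's rule gives a further step's reaction energy in free energy as its electronic reaction energy plus 0.4 kcal/mol, give or take 0.3 kcal/mol (how far that range reaches from its median); what the margin covers is the correction's spread, not the error of a reaction energy. Worked on this step, the rule by the count of molecules keeps -20.0 kcal/mol; computed: -19.9 kcal/mol; 0.1 kcal/mol apart, inside the count's margin of 2.8 kcal/mol. With the class known, -20.0 kcal/mol plus 0.4 kcal/mol comes to -19.6 kcal/mol, which leaves 0.3 kcal/mol to the computed -19.9 kcal/mol, inside the class's margin of 0.3 kcal/mol; the nearer estimate is the coarser one.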